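`[Au+:4]<-1(<-[C:6](#[CH:3]1)CN[C:5](c1cccc(n1)Sc1c([nH]c2c1ccc(c2)F)C)=[O:1])<-[C:2]1N(c2c(cc(C)cc2C)C)C=CN1c1c(cc(C)cc1C)C`

Across this step Au4 keeps its carbene carbon C2, and the pyridine keeps its sulfur link to the fluoroindole. Here is the step: `[Au+:4]<-1(<-[C:6](#[CH:3]1)CN[C:5](c1cccc(n1)Sc1c([nH]c2c1ccc(c2)F)C)=[O:1])<-[C:2]1N(c2c(cc(C)cc2C)C)C=CN1c1c(cc(C)cc1C)C>>[Au:4](<-[C:2]1N(C=CN1c1c(cc(cc1C)C)C)c1c(cc(cc1C)C)C)/[CH:3]=[C:6]1\C[NH+]=[C:5]([O:1]1)c1cccc(n1)Sc1c2ccc(cc2[nH]c1C)F`. What happens here is the closure of a five-membered ring by an amide oxygen on a gold-bound alkyne. In the starting complex Au4 carries a dimesityl imidazolylidene carbene. Beside that carbene the metal holds the terminal alkyne C3-C6 side-on, and from C6 a tether runs through a methylene and the amide nitrogen to the carbonyl C5, which carries O1 and sits on the pyridine. The origin of structures and energies is the neural network potential OrbMol v2. As the drawing has it, C6-O1 forms while Au4-C6 breaks. On the finishing side O1, C5, the nitrogen, the methylene and C6 make up the new ring, and gold sits on the vinyl carbon C3. The system is a singly charged cation, taken without a counterion.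

The forecaster saw the structures, the type of step, the method and a remark on the start, but no number. The forecaster took the carbene as a strong donor that held the gold cation in a linear arrangement and activated the alkyne without overdoing it. The terminal alkyne, it reasoned, left gold sitting nearer C3 and put more positive character on C6, which steered O1 to C6. It judged that the short tether would cost some ring strain and bending at the alkyne, but that the amide oxygen was a good nucleophile and that no charge separation had to be paid for. It reasoned that trading a pi bond for a sigma bond was downhill, helped by a resonance-stabilised oxazolinium whose nitrogen-hydrogen group could reach the pyridine nitrogen. The barrier looked modest to the forecaster, as the starting amide hydrogen bond largely persisted and gold activation was strong. It expected a downhill step to have a somewhat early saddle point, with C6-O1 still long and gold already slipped towards C3.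

Now for the calculation. OrbMol v2 imitates ωB97M-V/def2-TZVPD, and a small network taught at that level on similar steps corrected its electronic energies. The electronic energies hold no zero-point energy. The scale is gas-phase electronic energy, from the first minimum. This step has a barrier of 7.1 kcal/mol. The path began from a single initial conformer. For the barrier the guess stood at 10.0 kcal/mol, 2.9 kcal/mol too high. The step ends 7.4 kcal/mol below its start. The guess for end minus start, -13.0 kcal/mol, turned out 5.6 kcal/mol too low. The finish then faces a return barrier of 14.5 kcal/mol.

How far has the oxygen reached? At the top C6-O1 is 2.12 Å, at the finish 1.48 Å. The guess of 2.05 Å for C6-O1 in the transition state was 0.07 Å too short. And how far has gold let go of its inner alkyne carbon? Au4-C6 stands at 2.58 Å at the top, against 2.23 Å at the outset and 2.90 Å at the finish. For Au4-C6 in the transition state the guess was 2.55 Å, 0.03 Å too short. The terminal carbon tells the other half of the slip. Au4-C3 stands at 2.10 Å at the top, against 2.23 Å at the outset and 2.04 Å at the finish. What happens to the old alkyne and the old carbonyl along the way? C3-C6 moves from 1.22 Å at the outset to 1.25 Å at the top and to 1.31 Å at the finish, and O1-C5 goes from 1.22 Å at the outset to 1.23 Å at the top and to 1.29 Å at the finish. The carbene, for its part, stays on the metal from start to finish. The angle C2-Au4-C3 is 177° at the top and 172° at the finish.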